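What is the barrier of the step `C1([C@]2(CCC1)[C@]1([N:2](C)CC2)c2c(c(C(C)C)ccc2)NC1=O)=O.C[CH2:5][Br:6]>>CC(C)c1cccc2c1NC(=O)[C@]21[C@]2(CCCC2=O)CC[N@+:2]1(C)[CH2:5]C.[Br-:6]`, and how many correct numbers can be quoted for it?

Two bonds change: N2-C5 forms and C5-Br6 breaks. In the substrate N2 carries three carbon neighbours and no charge. In the product N2 carries four carbon neighbours and a formal positive charge, C5 is the methylene carbon of an ethyl group on N2, and Br6 stands alone as bromide. In kind, the step is a displacement of halide from an alkyl halide by a tertiary amine. One saddle point lies between these two sides. Which kind of energy is quoted for it? From what zero is its height counted? How far apart do the answers lie?

Any answer needs a convention: gas-phase electronic energy is meant, counted from the separated molecules, save where noted. Behind both geometries and energies stands OrbMol v2, which is a neural network potential. The calculation gives the step a 31.2 kcal/mol barrier, in electronic energy, above the separate molecules. The path began from a single starting conformer.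

Now the kind of energy. The next kind to place is free energy, and it comes with a treatment of low modes. The treatment after Grimme gives each vibration an entropy between that of a harmonic oscillator and that of a free rotor, closer to the rotor the softer the vibration, while zero-point energy and enthalpy stay harmonic. On the scale of free energy (298 K, 1 atm, Grimme's treatment of low modes), the barrier counted from the isolated molecules is 15.5 kcal/mol above its value in electronic energy. The step then has a 46.7 kcal/mol barrier, in free energy, above the isolated molecules.

Now the zero. The two reactants can be counted as separated molecules, or as the pair that they form. The electronic barrier is 6.5 kcal/mol higher from the partners' complex than from the isolated molecules. On this second zero this step has a 37.7 kcal/mol barrier, in electronic energy, above the two partners' complex. Beside it, the calculation assigns the same saddle point a 40.2 kcal/mol barrier, in free energy, above the complex of the two partners. The potential was trained to match ωB97M-V/def2-TZVPD.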